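The case under discussion is drawn here: `Clc1ccc[c:4](c1)-[c:10]1n[nH][c:9]([n:3]1-[c:2]1[cH:1]cc(c[c:8]1[CH3:6])C)=[S:5]`. Begin at the chlorine on the outer benzene ring, whose carbon lies one ring atom away from C4. From C4 the bond C10-C4 leads into a five-membered ring made of C10, N3, C9 and a pair of adjoining nitrogens, the one beside C9 carrying hydrogen. C9 bears S5 by a double bond, and N3 is the ring's link to the rest of the molecule. Across N3-C2 lies a second benzene ring, with a further methyl group on the carbon opposite C2. A neural network potential named OrbMol v2 yielded energies and geometries.

The bond N3-C2 joins the two rings, and the motion of interest takes place around it. The motion is a biaryl-type turn through the plane. Around N3-C2, C8 bears a methyl group, C1 bears a hydrogen, C10 bears an aryl ring and C9 bears a sulfur substituent. The drawing gives the connections and leaves the shape open, and several questions follow from it. Which edge of the five-membered ring goes past which edge of the benzene ring? How far do the rings turn against each other on the way? Which atoms come nearest on each side? Does the axis itself respond, and does anything else move with it? What does the passage cost, and does either end lie lower?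

The geometry comes first. At the saddle point C10 faces C1 and C9 faces C8. The twist of one ring against the other is about 75° before the turn, 6° at the saddle point and about 75° after the turn. The dihedral angle C10-N3-C2-C8 is 176° at the transition state. Where C10 passes C1, the nearest approach is C4···H1 at 2.13 Å. Where C9 passes C8, the nearest approach is S5···H6 at 2.63 Å. At the transition state the angle C10-N3-C2 comes to 124°; it is 127° before the turn and 127° after the turn. The potential imitates ωB97M-V/def2-TZVPD. N3-C2 goes from 1.43 Å through 1.46 Å in the transition structure to 1.43 Å. C10-C4 turns as well on the way.

The energies complete the walk. Gas-phase electronic energy is meant, measured from the first minimum, unless said otherwise. The passage demands a climb of 31.9 kcal/mol in electronic energy to the saddle point, and it carries a barrier of 33.1 kcal/mol in free energy at 298 K, low modes after Grimme. The path started from a single starting conformer. The end minus the start is 0.3 kcal/mol in electronic energy, too little to call one the lower. The free energy of the step at 298 K comes to 0.0 kcal/mol. Only this passage was computed, not the one that brings C10 past C8.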